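Of the bonds to be made and broken in `CCCC[C@@:9]1([F:3])[N:2]=[N:6]1>>CCCC[C:9][F:3].[N:2]#[N:6]`, the drawing has C9-N2 and C9-N6 to break and none to make. The step drawn here, read from left to right, is a loss of dinitrogen from a diazirine to a carbene. The reactant is a three-membered ring of C9, N2 and N6, in which N2 and N6 share a double bond and neither nitrogen bears a substituent. C9 is the one carbon of that ring, and it holds four single bonds: to N2, to N6, to F3 and to the end carbon of an unbranched butyl chain. On the right stand two molecules. Dinitrogen holds N2 and N6 in a triple bond. The carbene is C9 with two bonds, one to F3 and one to the butyl chain. No atom on either side carries a formal charge. The structures are the gas-phase ones throughout, and a solvent model is laid on them in single-point calculations; every barrier is taken from the reactant at its lowest located minimum; all barriers rest on electronic energies from B3LYP-D3(BJ)/def2-SVP. This step has a barrier of 36.8 kcal/mol in a conductor-like polarizable continuum model of acetonitrile and one of 37.4 kcal/mol in the SMD (solvation model based on density) continuum model of acetonitrile; the shift with the change of model is +0.6 kcal/mol. In the class as counted, 105 steps, this change of model moves the barrier by +0.6 kcal/mol in the median; +0.1 kcal/mol to +1.0 kcal/mol covers eight of ten steps; this step, itself counted, lies within that span. If a further step of this class is in question, its barrier in the conductor-like model of acetonitrile plus 0.6 kcal/mol stands for the one in the SMD model of acetonitrile; the margin that goes with the estimate is 0.5 kcal/mol, the farthest that the span runs from its median; the margin speaks of the shift alone and leaves open whether either model is right; more than half of the median shift is margin here (0.5 kcal/mol of 0.6 kcal/mol): the direction carries to a further step, the size much less so. Put to this step, the rule gives 36.8 kcal/mol plus 0.6 kcal/mol, or 37.4 kcal/mol: to the tenth the barrier computed in the SMD model of acetonitrile; with nothing added the gap would be 0.6 kcal/mol.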